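Look first at what sits on the reacting atoms in `CC(C)/[C:3](C)=[S+:6]/[O-:2].FC(F)(F)[C:5]#[CH:1]>>CC(C)[C@@:3]1(C)[S:6][O:2][C:5](C(F)(F)F)=[CH:1]1`. On the left, C3 carries a methyl group and an isopropyl group and is double-bonded to S6. S6 is positively charged and carries O2, which is negatively charged. The partner is a terminal alkyne: C5 carries the trifluoromethyl group and C1 carries a hydrogen. Reading across to the right, the new bonds are C3-C1 and O2-C5. The product holds a five-membered ring of C3, C1, C5, O2 and S6. C3-S6 drops to a single bond, and C1-C5 ends as a ring double bond.

The step drawn here, read from left to right, is a 1,3-dipolar cycloaddition of a sulfine (a thiocarbonyl oxide) to an alkyne.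

The forecaster expected the trifluoromethyl group to lower the empty orbital of the alkyne and speed the addition. The methyl and isopropyl groups on C3 should make the approach harder. The forecaster judged the sulfine a fairly weak dipole. It expected the ring to have trouble taking up a sulfur-oxygen bond. The forecaster concluded that these opposing effects would put the barrier somewhat above that of a lean, highly reactive dipole. For the overall energy, the forecaster reasoned that trading two pi bonds for two new sigma bonds would pay strongly. It expected the lost delocalisation of the dipole and the new ring to take back part of that gain.

Now the energies. The level is ωB97M-V/def2-TZVP//B3LYP-D3(BJ)/def2-SVP in the gas phase and the energies are given in electronic energy, unless something else is named; a barrier is counted from the separated molecules. The saddle point of this step comes out with a barrier of 22.2 kcal/mol in electronic energy above the separated molecules at ωB97M-V/def2-TZVP//B3LYP-D3(BJ)/def2-SVP in the gas phase. The blind forecast of 22.0 kcal/mol for the barrier in electronic energy above the separated molecules at ωB97M-V/def2-TZVP//B3LYP-D3(BJ)/def2-SVP in the gas phase was 0.2 kcal/mol too low, which counts as a hit.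

Next come other methods on the same structures: with the saddle point and the minima on both sides kept as optimised at B3LYP-D3(BJ)/def2-SVP, the barrier in electronic energy above the separated molecules in the gas phase comes to 12.6 kcal/mol at B3LYP-D3(BJ)/def2-SVP, 22.6 kcal/mol at M06-2X/def2-TZVP, 19.9 kcal/mol at PBE0-D3(BJ)/def2-TZVP and 22.2 kcal/mol at ωB97M-V/def2-TZVP. Taking the first comparison, set against B3LYP-D3(BJ)/def2-SVP, M06-2X/def2-TZVP//B3LYP-D3(BJ)/def2-SVP raises the barrier, counted from the separated molecules, by 10.0 kcal/mol, both in electronic energy in the gas phase. For the second comparison, set against B3LYP-D3(BJ)/def2-SVP, PBE0-D3(BJ)/def2-TZVP//B3LYP-D3(BJ)/def2-SVP raises the barrier, counted from the separated molecules, by 7.3 kcal/mol, both in electronic energy in the gas phase.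

Last come the continuum solvents. In the first case, going from the gas phase to a conductor-like polarizable continuum model of acetonitrile at B3LYP-D3(BJ)/def2-SVP, in electronic energy, raises the barrier, counted from the separated molecules, by 1.5 kcal/mol. With the other model of that solvent, going from the gas phase to the SMD (solvation model based on density) continuum model of acetonitrile at B3LYP-D3(BJ)/def2-SVP, in electronic energy, moves the barrier, counted from the separated molecules, by 0.6 kcal/mol, which counts as about the same. Turning to the second solvent, going from the gas phase to a conductor-like polarizable continuum model of toluene at B3LYP-D3(BJ)/def2-SVP, in electronic energy, moves the barrier, counted from the separated molecules, by 0.9 kcal/mol, which counts as about the same. In the final case, going from the gas phase to the SMD (solvation model based on density) continuum model of toluene at B3LYP-D3(BJ)/def2-SVP, in electronic energy, moves the barrier, counted from the separated molecules, by 0.8 kcal/mol, which counts as about the same.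

The step ends at a reaction energy of -52.9 kcal/mol in electronic energy between the separate, relaxed molecules of the two sides at ωB97M-V/def2-TZVP//B3LYP-D3(BJ)/def2-SVP in the gas phase. The blind forecast of -38.0 kcal/mol for the reaction energy in electronic energy between the separate, relaxed molecules of the two sides at ωB97M-V/def2-TZVP//B3LYP-D3(BJ)/def2-SVP in the gas phase was 14.9 kcal/mol too high. The path gives a reaction energy of -51.0 kcal/mol in electronic energy between the minima at the two ends of the path at ωB97M-V/def2-TZVP//B3LYP-D3(BJ)/def2-SVP in the gas phase. The same path shows a reaction energy of -59.6 kcal/mol in electronic energy between the minima at the two ends of the path at B3LYP-D3(BJ)/def2-SVP in the gas phase.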